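What sits on the reacting atoms here? Read it off the drawing: `[CH:5]#[N+:4][S-:9].C[C:7](C)=[CH:8]c1ccc(Br)cc1>>C[C:7]1(C)[S:9][N:4]=[CH:5][C@H:8]1c1ccc(Br)cc1`.

As drawn, from left to right, this step is a 1,3-dipolar cycloaddition of a nitrile sulfide to an alkene.

Take the small molecule. C5 carries one hydrogen and a triple bond to N4; N4 bears the formal positive charge, and S9, bonded to N4, bears the formal negative charge. Now the alkene. C7 carries two methyl groups, and C8 carries one hydrogen and a para-bromophenyl group. Which atom meets which? C5-C8 forms, joining the end of the small molecule that carries hydrogen to the alkene carbon with the aryl group. S9-C7 forms at the other end, joining sulfur to the carbon with the two methyl groups. What becomes of the multiple bonds? C8-C7 drops to a single bond, and C5-N4, triple in the reactant, is drawn double in the product. What do you have at the end? A five-membered ring in which sulfur and nitrogen are bonded to each other, with no formal charges, and with C8 drawn as a stereocentre of defined configuration.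

Every barrier here is an electronic energy at B3LYP-D3(BJ)/def2-SVP; a barrier is counted from the separated molecules; nothing was optimised in a solvent model: the gas-phase geometries are kept, and the energy in such a model is computed on them as they are. In the gas phase this step's barrier is 5.2 kcal/mol; in a conductor-like polarizable continuum model of toluene it is 6.6 kcal/mol: the change of medium shifts the barrier by +1.4 kcal/mol. In the class as counted, 570 steps, the median of the shifts is +1.4 kcal/mol, and +0.9 kcal/mol to +2.3 kcal/mol is the span of eight in ten; this step belongs to those counted and lies within that span. When a further step of the class is taken up, the estimate of the barrier in the conductor-like model of toluene is the value in the gas phase plus 1.4 kcal/mol, plus or minus 0.9 kcal/mol (so far does the span reach from its median); such a margin leaves the continuum model's own error aside; at 0.9 kcal/mol the margin is over half of the median's 1.4 kcal/mol: the rule says which way the barrier shifts rather than how far. Put to this step, the rule gives 5.2 kcal/mol plus 1.4 kcal/mol, or 6.6 kcal/mol: to the tenth the barrier computed in the conductor-like model of toluene; without the 1.4 kcal/mol of the rule the gap is 1.4 kcal/mol.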